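How high is the barrier for this step? I turn to the drawing.

`[RhH2+:3]<-1<-2(<-[OH:5]C)(<-[P:2](C(C)C)(CC[P:7]1(C(C)C)C(C)C)C(C)C)<-[CH:1](=[CH2:8]2)C/[N:4]=C(/c1ccccc1)n1nc(C(OC)=O)cc1C>>[RhH+:3]<-1([C@@H:1]([CH3:8])C/[N:4]=C(\n2c(cc(C(=O)OC)n2)C)c2ccccc2)(<-[P:7](C(C)C)(C(C)C)CC[P:2]1(C(C)C)C(C)C)<-[OH:5]C`

Arrows mark atoms through which ligands lend electrons to the metal, and arrows from neighbouring carbons stand together for one side-on hold. The origin of energies and structures is the neural network potential OrbMol v2. I read the metal first. In the starting complex Rh3 holds bis(diisopropylphosphino)ethane and methanol. Isopropyl groups sit on P2 and on P7, and H5 sits on the methanol oxygen. Rh3 also holds H3 and a second hydrogen, and the alkene C1-C8 sits on it. C8 is the terminal methylene carbon of that alkene. C1 carries a methylene group, and that group leads to N4, an imine nitrogen. The imine carbon bears a phenyl ring and a pyrazole ring, joined through a ring nitrogen. That pyrazole carries a methyl group and a methyl ester. In the end drawing, C1 is bonded to Rh3 as an alkyl carbon and C8 has become a methyl group. The second hydrogen stays on Rh3 in both drawings.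

The step is an insertion of an alkene into one rhodium-hydrogen bond of a cationic dihydride. Which bonds change? C8-H3 forms, and Rh3-H3 and Rh3-C8 pass into an agostic contact. What else do I need to keep in mind about the system? The system carries one positive charge overall, and the counterion was left out. One arrangement of the ligands was computed.

Now I put my open questions. Is the alkene ready for H3 before anything moves? At the start the alkene is already lined up with the bond from Rh3 to H3. Does H3 leave the metal once it reaches C8? It is not drawn, but at the end H3 and C8 are still held by Rh3, an agostic contact. Does the methanol keep H5 aimed at N4 along the way? At the top of the barrier the distance H5···N4 measures 1.7 Å; it is 1.8 Å in the starting form and 1.7 Å in the final form.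

Now the shape. I follow H3 first. In the starting form Rh3-H3 is 1.56 Å, at the top of the barrier 1.61 Å, in the final form 1.88 Å. The angle Rh3-H3-C8 is 73° in the starting form, about 90° at the top of the barrier and 98° in the final form. Then I turn to the carbons. Rh3-C8 goes from 2.26 Å in the starting form to 2.23 Å at the top of the barrier and to 2.34 Å in the final form. Rh3-C1 is 2.16 Å at the top of the barrier and 2.07 Å in the final form. C1-C8 is 1.37 Å in the starting form, 1.42 Å at the top of the barrier and 1.50 Å in the final form. Then I check both phosphorus atoms. At the top of the barrier Rh3-P7 measures 2.36 Å; it is 2.43 Å in the starting form and 2.25 Å in the final form. In the starting form Rh3-P2 is 2.28 Å, at the top of the barrier 2.32 Å, in the final form 2.37 Å. Last comes the new bond. C8-H3 is 1.17 Å in the final form. No length is given for C8-H3 at the saddle, where the method is less certain.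

Now the energies. OrbMol v2 approximates ωB97M-V/def2-TZVPD; a small network trained at this level on similar steps corrected the electronic energies. Zero-point energy is missing from the electronic energies, and a hydrogen moves in this step. The scale is gas-phase electronic energy, from the first minimum. I land on a saddle point 3.2 kcal/mol above the start. The barrier belongs to one initial conformer. The second minimum sits 3.6 kcal/mol below the first. I also note 6.8 kcal/mol for the reverse step.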